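`C[C:1]1=[CH:8][CH:5]=[CH:6][CH2:4][S:2](=O)(=O)[CH2:3]1>>C[C:1](/[CH:8]=[CH:5]\[CH:6]=[CH2:4])=[CH2:3].O=[S:2]=O`

`O=[S:2]1(=O)[CH2:4][CH:6]=[CH:5][CH:8]=[C:1](C(F)(F)F)[CH2:3]1>>O=[S:2]=O.FC(F)(F)[C:1](/[CH:8]=[CH:5]\[CH:6]=[CH2:4])=[CH2:3]`

The pair shown is made of two reactions of a single class: each time, from left to right as drawn, a cheletropic loss of sulfur dioxide from a 2,7-dihydrothiepine 1,1-dioxide to a hexa-1,3,5-triene whose middle double bond is cis along the chain.

One swap separates the two drawings: the methyl member carries a methyl group on C1, and the trifluoromethyl member carries a trifluoromethyl group there. Everything else told here goes for both members. On the left-hand side stands one molecule, a seven-membered ring of six carbons and a sulfur that bears two oxygens. On the right-hand side stand two molecules: sulfur dioxide and an open chain of six carbons with three double bonds. The bonds C4-S2 and C3-S2 break, so the ring is gone and the sulfur with its oxygens stands apart. C8-C1 drops to a single bond, and C6-C5 drops to a single bond. C1-C3 rises to a double bond, C5-C8 rises to a double bond, and C4-C6 rises to a double bond. The changed group sits on C1 on both sides, and so on an atom whose own bonds change: C1 is one end of C1-C3 and of C8-C1. C1 also stands next to C3, which loses its bond to S2. C4, which loses the other bond to S2, stands at the opposite end of the chain from C3.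

The four numbers rest on the structures optimised at B3LYP-D3(BJ)/def2-SVP; a reaction energy is, for both members, the difference between the separate, relaxed molecules of the two sides, left-hand side subtracted from right-hand side; lower means further towards the negative; at 1.0 kcal/mol or less apart, two reaction energies are too close to call; the reaction energies compared are electronic ones, for the gas phase.

The methyl member's reaction energy at B3LYP-D3(BJ)/def2-SVP amounts to 15.6 kcal/mol, the trifluoromethyl member's to 14.1 kcal/mol: a difference of 1.5 kcal/mol, and the trifluoromethyl member lies lower.

At B3LYP-D3(BJ)/def2-TZVP the reaction energy of the methyl member is 18.8 kcal/mol and that of the trifluoromethyl member 18.2 kcal/mol; neither is named as the lower, since 0.6 kcal/mol is too close to call.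

Subtracting the methyl member's reaction energy from the trifluoromethyl member's gives the energy of a formal exchange: the trifluoromethyl member's reaction forwards, the methyl member's backwards.

From B3LYP-D3(BJ)/def2-SVP to B3LYP-D3(BJ)/def2-TZVP, +3.2 kcal/mol is the shift of the methyl member's reaction energy and +4.1 kcal/mol that of the trifluoromethyl member's; the difference reads -1.5 kcal/mol at B3LYP-D3(BJ)/def2-SVP and -0.6 kcal/mol at B3LYP-D3(BJ)/def2-TZVP and so changes by 0.9 kcal/mol.

Within the class (128 counted pairs from 92 reactions), by size, reaction energies shift by 3.4 kcal/mol in the median and differences change by 0.4 kcal/mol; eight in ten differences change by no more than 0.8 kcal/mol; a lower member is named at B3LYP-D3(BJ)/def2-SVP in 82 pairs; at B3LYP-D3(BJ)/def2-TZVP that member stays lower in 71, gives way in none, and the call is too close in 11; this pair is one of the pairs counted for the class.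

If a pair is a new one of this class, carry the difference at B3LYP-D3(BJ)/def2-SVP over unchanged; eight times out of ten the difference at B3LYP-D3(BJ)/def2-TZVP lies within 0.8 kcal/mol of that; the lower member stays the lower in 71 of 82 pairs that can be ranked; single reaction energies are shifted at least twice as much, 3.4 kcal/mol against 0.4 kcal/mol in the median; whether either level is right in itself, these counts do not say.

In this pair the difference changes by 0.9 kcal/mol, outside the rule's 0.8 kcal/mol; the trifluoromethyl member lies lower at B3LYP-D3(BJ)/def2-SVP, while at B3LYP-D3(BJ)/def2-TZVP no lower member can be named.

How often such an estimate holds was counted on some computed cases of the class; for further cases it may hold less often.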